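`C=C/[CH:6]=[N+:1](/C)[CH2-:3].C[Se][CH:9]=[CH2:5]`

The ring in which the bonds change holds five reacting atoms at the transition state: C6, N1 and C3 from one partner, C5 and C9 from the other. The reaction as drawn is `C=C/[CH:6]=[N+:1](/C)[CH2-:3].C[Se][CH:9]=[CH2:5]>>C=C[C@H:6]1[N:1](C)[CH2:3][CH2:5][C@@H:9]1[Se]C`. One partner, `C=C/[CH:6]=[N+:1](\[CH2-:3])C`, is an azomethine ylide: N1 carries a formal positive charge, a methyl group and a double bond to C6, and C3 is a methylene carbon with a formal negative charge, bonded to N1. C6 also bears a vinyl group, and that vinyl group is still present, as drawn, in the product. The other partner, `[CH2:5]=[CH:9][Se]C`, is methyl vinyl selenide: its carbon-carbon double bond is C9-C5, with selenium and its methyl group on C9 and with C5 as the methylene end. The open ends of the three-atom unit are C6 and C3, and the alkene offers C9 and C5. The drawn product pairs C6 with C9 and C3 with C5. C6-C9 forms and C3-C5 forms in the same step. C6-N1 drops to a single bond, and C9-C5 drops to a single bond. N1-C3 is drawn single on both sides of the arrow. The formal charges on N1 and C3 are gone in the product, `C=C[C@@H:6]1[C@@H:9]([Se]C)[CH2:5][CH2:3][N:1]1C`, a neutral pyrrolidine. Its five-membered ring runs from N1 through C3, C5, C9 and C6 back to N1. N1 keeps its methyl group, C6 carries the vinyl group, and its ring neighbour C9 carries the methylselanyl group. The transition state of this step is endo.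

Each number in a solvent rests on single points at the gas-phase geometries, in electronic energy at B3LYP-D3(BJ)/def2-SVP, and is set against the gas phase; the barrier is counted from the complex of the two partners; up to 0.5 kcal/mol counts as about the same. The calculation finds a barrier of 2.5 kcal/mol in the gas phase for this step. In acetonitrile the conductor-like model lowers the barrier by 0.1 kcal/mol and SMD lowers it by 0.1 kcal/mol: both count as about the same as in the gas phase. In toluene the conductor-like model lowers the barrier by 0.1 kcal/mol and SMD leaves it unchanged to the tenth of a kcal/mol: both count as about the same as in the gas phase. Between the two solvents in the conductor-like model the barrier differs by 0.0 kcal/mol, which counts as about the same. Charges are IAO charges. The labelled atoms are C6, N1 and C3 of the ylide and the alkene carbons C9 and C5 of the selenide; C6-C9 and C3-C5 form between them, and C6-N1 and C9-C5 drop to single bonds. At the transition state the labelled atoms bear 0.11 e less charge, signs aside, than at the reactant end of the path. Of every 100 steps computed alike whose labelled atoms bear over 0.10 e less charge, signs aside, at the transition state, acetonitrile in the conductor-like model lowers the barrier in 31, leaves it about the same in 35 and raises it in 34: this step is one of the 35 with about the same barrier; in SMD acetonitrile leaves this step's barrier about the same.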